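Every bond survives this step: the same atoms stay joined, and start and end are drawn alike. Here is the molecule: `[N:5]1([c:2]2[nH]c(=O)cc([n:4]2)-c2c3cccnc3[nH]c2)[CH2:6][CH2:9][CH:8]([CH2:7][CH2:3]1)[O:1]C` The moving part is the six-membered ring C9-C6-N5-C3-C7-C8. N5 is bonded to C2 of the pyrimidinone, and C8, across the ring from N5, carries the methoxy group through O1. The motion is a piperidine ring moving out of its chair. O1 on C8 is equatorial in the starting chair. Both geometries and energies rest on the neural network potential OrbMol v2.

The forecaster started from the ordinary chair-to-twist change of a saturated six-membered ring. N5 looked unusual, with its lone pair delocalised into the electron-poor C2, which held it nearly planar and lowered the torsional cost around C6-N5 and N5-C3. The hydrogens on C3 and C6 also seemed to press against N4 and the ring nitrogen that carries hydrogen, and a twist form would ease that clash a little. Both the barrier and the end energy were therefore placed somewhat below the cyclohexane values. The methoxy group was judged comfortable at the start and little penalised in the twist form, lying opposite N5 and away from the heteroaryl group, with any polar effect worth only a little. The azaindole was treated as a remote spectator that merely kept the pyrimidinone electron-poor and helped hold N5 flat, but this mistook it for an acceptor: attached through its pyrrole ring, it is a π donor.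

Now the calculation, geometry first. From the chair the ring goes over to a boat-like form. The total pucker of the ring is 0.56 Å in the chair, 0.62 Å at the top and 0.74 Å in the boat-like form. The sum of the three bond angles at N5 is about 350° in the chair, 359° at the top and about 360° in the boat-like form. The departure from flat about N5-C2 measures about 10° at the top. The potential mimics ωB97M-V/def2-TZVPD.

Energies next. Barriers start from the first minimum, as gas-phase electronic energy. The curve climbs over a 5.5 kcal/mol barrier. One initial conformer underlies the barrier. For the barrier the forecast came to 9.8 kcal/mol, 4.3 kcal/mol too high. The second minimum sits 4.2 kcal/mol above the first. That end well holds a return barrier of 1.3 kcal/mol. The guess for end minus start, 4.7 kcal/mol, ended up 0.5 kcal/mol too high. One last note for the margin. This is the first leg of a ring inversion; the way on to the other chair was not computed.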